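The reactant is a chain that carries a primary amide at one end and, two carbons along, a secondary alcohol carbon with a methyl group; the product is a cyclopropane with a hydroxyl group on each of two neighbouring ring carbons, one of which also holds the amino group.
`C[C@@H:6](O)C[C:5](N)=[O:9]>>C[C@@:6]1(O)C[C@@:5]1(N)[OH:9]`
C6-C5 forms, O9-H6 forms and C6-H6 breaks, and the reacting atoms form a ring of four atoms at the transition state.
The Wiberg bond orders (IAO basis, at B3LYP-D3(BJ)/def2-SVP) of the bonds that change, each at the reactant end of the path, at the transition state and at the product end: C6-C5 0.00, 0.22, 0.89; O9-H6 0.00, 0.70, 0.85; C6-H6 0.93, 0.11, 0.00; C5-O9 1.71, 1.18, 0.97.
C6-H6 joins the alcohol carbon to its only hydrogen, and C6-C5 links that carbon to the amide carbon across the methylene group; in the calculation, of the bonds that form or break, C6-H6, which breaks, has come furthest at the transition state, 88% of its change in bond order, and C6-C5, which forms, least, 24%.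
The synchronicity at the transition state is 0.69: it is counted only over the bonds that form or break (C6-C5, O9-H6 and C6-H6), not over those that only change their order, and 1 would mean that all of them have gone through the same share of their change in bond order.
Atom by atom, the IAO charge, at B3LYP-D3(BJ)/def2-SVP, in e at the reactant end of the path, the transition state, the product end: C6 0.11, -0.17, 0.19; H6 0.11, 0.34, 0.34; O9 -0.50, -0.46, -0.53; C5 0.43, 0.45, 0.29.
C6 is the carbon that bears the methyl and the hydroxyl group in both drawings, and of the three places it is at the transition state that C6 is most negative: by 0.28 e against the reactant end of the path, by 0.36 e against the product end.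
H6 starts on that carbon and ends on the former carbonyl oxygen O9 as part of a hydroxyl group; among the named atoms H6 has become more positive by 0.23 e on the way to the transition state, more than any other.
Added up over the changing bonds that end at one atom, the Wiberg orders at the reactant end of the path, at the transition state and at the product end come to: C6 (C6-C5 and C6-H6): 0.93, 0.33, 0.89, lowest at the transition state; H6 (O9-H6 and C6-H6): 0.93, 0.81, 0.85, at the transition state neither lowest nor highest by as much as 0.10.
Of every 100 named atoms, in the steps computed for this set as this one was, that have two or more changing bonds and are more negative at the transition state than at either end of the path, the sum of these bonds' orders is lowest at the transition state, by 0.10 or more against both ends, in 95, neither lowest nor highest by that much in 5, and highest in 0; C6 is one of the 95 with the lowest sum at the transition state.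
For this closure of the three-membered ring with transfer of H6, the computed path has a barrier in electronic energy above the minimum at the reactant end of the path at ωB97M-V/def2-TZVP//B3LYP-D3(BJ)/def2-SVP in the gas phase that comes to 84.5 kcal/mol.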